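Which bonds have to be made and broken in `C[C:1](/[CH:8]=[C:2](/Oc1ccccc1)[CH:3]=[CH2:5])=[C:9]=O>>C[C:1]1=[CH:8][C:2](Oc2ccccc2)=[CH:3][CH2:5][C:9]1=O`?

The step drawn here, read from left to right, is a six-electron ring closure of a dienylketene to a cyclohexa-2,4-dienone.

Start with the one bond that forms. C9-C5 is new on the product side, and it joins the central carbon of the ketene to the methylene end of the chain. None of the links between atoms breaks outright, so the rest of the change lies in the double bonds. C9-C1 drops to a single bond, which leaves C9 as the carbonyl carbon of a ketone. C8-C2 drops to a single bond as well, and C3-C5 drops to a single bond. In their place, C1-C8 rises to a double bond, and C2-C3 rises to a double bond.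

The molecule on the left is an open chain that ends in the ketene at one side and in a terminal methylene, C5, at the other. The molecule on the right is a ring of six carbons with a ketone in it. The two are isomers: no atom enters or leaves. C1 carries a methyl group, which stands on the ring next to the carbonyl carbon in the product. C2 carries a phenoxy group, bound through its oxygen. C8 and C3 each carry one hydrogen, and C5 carries two. C9 carries no hydrogen, only its oxygen, so the new bond links a carbon bearing oxygen to a carbon bearing two hydrogens.

A reaction energy here is the product side's energy less the reactant side's, taken between the minima at the two ends of the path; geometries, harmonic frequencies and energies are all computed at B3LYP-D3(BJ)/def2-SVP in the gas phase; in this class one molecule becomes another; each species counts as an ideal gas at 1 atm, 298.15 K. The electronic reaction energy of this step, -34.0 kcal/mol, becomes -31.6 kcal/mol in free energy: the correction amounts to +2.4 kcal/mol. The entropy term alone comes to +1.5 kcal/mol: as many molecules leave as entered, and what changes is mostly vibration; the remaining +0.9 kcal/mol of the correction comes from zero-point energy and thermal enthalpy. Leaving the class aside and counting all 550 computed steps in which one molecule becomes another, none larger than 23 non-hydrogen atoms, around a median of +0.7 kcal/mol, four in five of the corrections lie from -1.8 kcal/mol to +3.6 kcal/mol; where no class is known, add 0.7 kcal/mol to the electronic reaction energy and keep a margin of 2.9 kcal/mol. The 67 steps counted for this class have their median correction at +2.8 kcal/mol, and four in five of the corrections lie between +2.4 kcal/mol and +3.3 kcal/mol; this step's own correction lies at the lower end of that range. On a further step of the class the estimate of the reaction energy in free energy is its electronic reaction energy plus 2.8 kcal/mol, give or take 0.5 kcal/mol, as far as that range reaches from the median; both margins are on the correction between the two kinds of energy, neither on the level's own error. For this step the count of molecules alone leads to -33.3 kcal/mol, the calculation to -31.6 kcal/mol: a gap of 1.7 kcal/mol, inside the count's margin of 2.9 kcal/mol. Worked with the class's median, -34.0 kcal/mol plus 2.8 kcal/mol comes to -31.2 kcal/mol, 0.4 kcal/mol from the computed -31.6 kcal/mol, inside the class's margin of 0.5 kcal/mol; the nearer estimate is the class's.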